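The bonds to be made and broken can be read off the drawn reaction, `C[C:1]1=[C:11](c2ccco2)[CH2:3][CH:4]=[CH:8][CH2:7]1>>C[c:1]1[c:11](-c2ccco2)[cH:3][cH:4][cH:8][cH:7]1.[H][H]`: H3-H7 forms, while H3-C3 and C7-H7 break. The step drawn here, read from left to right, is a loss of dihydrogen from a cyclohexa-1,4-diene to an arene.

The reactant, `C[C:1]1=[C:11](c2ccco2)[CH2:3][CH:4]=[CH:8][CH2:7]1`, is a six-membered carbon ring that carries a methyl group and a furan ring. Its ring holds two double bonds, C11-C1 and C8-C4. Two ring methylene carbons keep these double bonds apart: C3 stands between C11 and C4, and C7 stands between C1 and C8. C3 and C7 lie opposite each other across the ring, and each bears two hydrogens as drawn. H3 is one of the pair on C3, and H7 is one of the pair on C7. The two hydrogens that leave therefore come from opposite ring carbons, and the other hydrogen on each of these carbons stays in place. C1 bears the methyl group. Its neighbour C11 bears the furan ring, joined through the furan carbon beside the oxygen. C4 and C8 each bear one hydrogen. The furan ring and the methyl group have no bond on the list of changes.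

In the same step, C3-C11, C3-C4, C1-C7 and C7-C8 each gain double-bond character, and C11-C1 and C8-C4 end as bonds of a benzene ring. That new benzene ring is the heart of the product `C[c:1]1[cH:7][cH:8][cH:4][cH:3][c:11]1-c1ccco1`, where C3 and C7 each bear a single hydrogen. H3 and H7 leave as dihydrogen, `[H][H]`.

Gas phase, electronic energies, barriers from the reactant at its lowest located minimum; the geometries come from B3LYP-D3(BJ)/def2-SVP. Between M06-2X/def2-TZVP and ωB97M-V/def2-TZVP this step's barrier moves by -1.1 kcal/mol: from 50.6 kcal/mol to 49.5 kcal/mol. Over 83 steps of the class, computed alike, that change has a median of -0.7 kcal/mol; its middle eight tenths run from -0.9 kcal/mol to -0.4 kcal/mol: this step lies under the lower end of that span. For a next step of this class computed alike: add the class's median to the barrier at M06-2X/def2-TZVP and allow for 0.3 kcal/mol: in eight of ten or more of these steps the sum lay that near the barrier at ωB97M-V/def2-TZVP. For this step the sum is 49.9 kcal/mol and the barrier at ωB97M-V/def2-TZVP 49.5 kcal/mol: 0.4 kcal/mol apart, outside the allowance; with nothing added the two barriers lie 1.1 kcal/mol apart; this step is itself among the 83 steps counted.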